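Before anything is computed, what can be read off the drawing? One partner is `C[N-:9][N+:8]#[C:3]C(F)(F)F`: a chain of three reacting atoms, with a trifluoromethyl group on the carbon C3, a methyl group on the nitrogen N9, and the bare nitrogen N8 between them. The other is `CC(=O)OCC[C:2]#[CH:7]`: a triple bond joins C2 and C7. C7 carries only a hydrogen, and C2 carries a two-methylene chain that ends in the ester group.

What has to happen? Two new bonds must join these molecules and close a ring of five atoms, and the ends can pair in two ways. On the path named substituted carbon at carbon, C3-C2 and N9-C7 form: `C[N-:9][N+:8]#[C:3]C(F)(F)F.CC(=O)OCC[C:2]#[CH:7]>>CC(=O)OCC[c:2]1[c:3](C(F)(F)F)[n:8][n:9](C)[cH:7]1`. On the path named substituted carbon at nitrogen, C3-C7 and N9-C2 form: `C[N-:9][N+:8]#[C:3]C(F)(F)F.CC(=O)OCC[C:2]#[CH:7]>>CC(=O)OCC[c:2]1[n:9](C)[n:8][c:3](C(F)(F)F)[cH:7]1`. The names say where the chain-bearing carbon C2 ends up: bonded to the carbon C3 in one product, bonded to the nitrogen N9 in the other.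

Which pairing should need the smaller barrier, judging by the structures alone? The forecaster reasoned that the trifluoromethyl group would make the three-atom partner electron-poor and that the chain would leave the triple bond neutral to slightly rich. It reasoned that the filled orbital of the triple bond would meet the empty orbital of the other partner. The forecaster thought that the empty orbital would have its larger coefficient on C3, and that the filled one would have its larger coefficient on C7. The forecaster argued that joining C3 to C7 would give the best orbital match. It thought that joining C3 to C2 would bring the trifluoromethyl group up against the chain. The forecaster expected that the substituted carbon at nitrogen path would have the lower barrier, and it guessed a definite size for the gap between the two.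

The setting, unless another is named: electronic energy, ωB97M-V/def2-TZVP//B3LYP-D3(BJ)/def2-SVP, the gas phase; a barrier is measured from the separated molecules. On the order of the two barriers, the blind forecast that the substituted carbon at nitrogen path would have the lower barrier holds: the barrier in electronic energy above the separated molecules at ωB97M-V/def2-TZVP//B3LYP-D3(BJ)/def2-SVP in the gas phase on the substituted carbon at nitrogen path, 6.3 kcal/mol, is lower than that on the substituted carbon at carbon path, 7.5 kcal/mol. The blind forecast of 3.0 kcal/mol for the gap by which the substituted carbon at nitrogen path would lie below the other, both barriers taken in electronic energy above the separated molecules at ωB97M-V/def2-TZVP//B3LYP-D3(BJ)/def2-SVP in the gas phase, came out 1.8 kcal/mol too large, which counts as a hit.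

The gap itself is the next thing to pin down: the barrier in electronic energy above the separated molecules at ωB97M-V/def2-TZVP//B3LYP-D3(BJ)/def2-SVP in the gas phase of the substituted carbon at carbon path lies 1.2 kcal/mol above that of the substituted carbon at nitrogen path. The substituted carbon at nitrogen path is favoured over the substituted carbon at carbon path, of the paths computed.

What, then, differs between the two transition states? Terms come first: charges are IAO charges and bond orders are Wiberg bond orders in the IAO basis, at B3LYP-D3(BJ)/def2-SVP. How far has each path come at its saddle point? The transition state is early in both paths. And how do the two stand against one another in overall progress? The two paths are about the same in the mean share of their change in bond order that the two forming bonds have made and the charge on C3, all at the transition state.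

What of the balance between the two forming bonds within each path? The synchronicity at the transition state of the substituted carbon at nitrogen path, 0.73, is smaller than that at the transition state of the substituted carbon at carbon path, 0.97. C3-C2 and N9-C7 are about equally far along at the transition state of the substituted carbon at carbon path.

Where does the charge sit? Take the nitrogen that carries the methyl group. The charge on N9 at the transition state of the substituted carbon at nitrogen path, -0.19 e, is more negative than that at the transition state of the substituted carbon at carbon path, -0.15 e. The two carbons of the triple bond carry a charge of -0.24 e on C7 at the transition state of the substituted carbon at nitrogen path and a charge of -0.01 e on C2. The same two carbons carry a charge of -0.23 e on C7 at the transition state of the substituted carbon at carbon path and a charge of -0.04 e on C2.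

What about the far end of each path, the finished rings? The reaction energy in electronic energy between the separate, relaxed molecules of the two sides at ωB97M-V/def2-TZVP//B3LYP-D3(BJ)/def2-SVP in the gas phase on the substituted carbon at nitrogen path, -120.2 kcal/mol, is lower than that on the substituted carbon at carbon path, -117.7 kcal/mol.

One last question remains: how do the two barriers look with the method that supplied the geometries? The barrier in electronic energy above the separated molecules at B3LYP-D3(BJ)/def2-SVP in the gas phase on the substituted carbon at nitrogen path, 0.7 kcal/mol, and that on the substituted carbon at carbon path, 1.3 kcal/mol, are about the same.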